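You have this step in front of you: `CO[C:1]1=[CH:6][CH:10]=[CH:9][CH2:2][S:3](=O)(=O)[CH2:7]1>>CO[C:1](/[CH:6]=[CH:10]\[CH:9]=[CH2:2])=[CH2:7].O=[S:3]=O`. Which groups sit at the reacting atoms? The ring has seven atoms, and S3 is one of them, carrying two oxygens and standing between two methylene carbons, C2 and C7. C2 is joined to C9, one end of the ring double bond between C9 and C10. C7 is joined to C1, which bears the methoxy group and is double-bonded to C6, and C6 is linked to C10. As drawn, from left to right, this step is a cheletropic loss of sulfur dioxide from a 2,7-dihydrothiepine 1,1-dioxide to a hexa-1,3,5-triene whose middle double bond is cis along the chain. What has to change? Two bonds break, C2-S3 and C7-S3, and S3 leaves with its two oxygens as `O=S=O`. C2-C9, C10-C6 and C1-C7 each rise to a double bond, while C9-C10 and C6-C1 each drop to a single bond. The new chain, `[CH2:2]=[CH:9]/[CH:10]=[CH:6]\[C:1](=[CH2:7])OC`, has C2 and C7 as its two methylene ends, C2 on C9 and C7 on the methoxy-bearing C1. Electronic energies in the gas phase, barriers from the reactant at its lowest located minimum; both levels on geometries from B3LYP-D3(BJ)/def2-SVP. 17.4 kcal/mol at B3LYP-D3(BJ)/def2-SVP, 34.6 kcal/mol at ωB97M-V/def2-TZVP: this step's barrier moves by +17.2 kcal/mol between the two. In its class, 109 steps computed alike, the same change comes to +16.9 kcal/mol in the median and to between +16.1 kcal/mol and +17.3 kcal/mol in eight of ten: this step lies inside that span. The barrier at ωB97M-V/def2-TZVP of a next step computed alike is estimated by its barrier at B3LYP-D3(BJ)/def2-SVP with the class's median added, give or take 0.8 kcal/mol: in the class itself that held for eight of ten or more of the steps. With nothing added this step's barriers at B3LYP-D3(BJ)/def2-SVP and at ωB97M-V/def2-TZVP lie 17.2 kcal/mol apart; once the median is added the distance is 0.3 kcal/mol (the sum: 34.3 kcal/mol): within the allowance. The 109 steps counted include this step.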